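The forecaster thought at once of a three-atom unit adding across a terminal double bond to close a five-membered ring. As drawn, partner A is `[O-:6][N+:1]#[C:9]Cl`, which bears N1, O6 and C9, and partner B is `[CH2:4]=[CH:7]COC(=O)C=C`, which bears C4 and C7. Partner B holds two carbon-carbon double bonds. The one that reacts is the allyl one, C4-C7, and the acrylate end stays as it is. Two new bonds appear in the product `C=CC(=O)OC[C@@H:7]1[CH2:4][C:9](Cl)=[N:1][O:6]1`: C9-C4 forms and O6-C7 forms. C4 is the unsubstituted end of the alkene, and C7 bears the methylene group that leads to the ester oxygen.

The forecaster reasoned that the chlorine-bearing carbon of the three-atom unit would be its more electrophilic end. It reasoned that the open end of the alkene would be the more nucleophilic and more accessible carbon. The carbon-carbon contact was therefore expected to be the shorter of the two at the saddle point. For the barrier, the forecaster judged the reacting alkene to be close to a plain terminal olefin. It thought that the chlorine should make the three-atom unit somewhat more reactive, and that the pairing would be mildly favourable. The forecaster pictured forming bonds that would still be long against their product values, with the alkene carbons hardly bent out of shape, and its guess for the position of the saddle point was early.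

Now the optimised geometry. The reacting atoms form a ring of five atoms, and along the path the bonds change in one stage. The carbon-carbon contact comes first in this reading: the saddle point has C9-C4 measuring 2.21 Å at the transition state, against C9-C4 measuring 1.51 Å at the product end of the path. The blind forecast of 2.15 Å for C9-C4 at the transition state was 0.06 Å too short, which counts as a hit. On the oxygen side the structure shows O6-C7 measuring 2.49 Å, and the finished ring has O6-C7 measuring 1.45 Å at the product end of the path. For this second distance, the blind forecast of 2.45 Å for O6-C7 at the transition state was 0.04 Å too short, which counts as a hit.

How far has the bonding come at that point? A word on definitions: charges are IAO charges and bond orders are Wiberg bond orders in the IAO basis, at B3LYP-D3(BJ)/def2-SVP. By that count C9-C4 stands at 27% of its change in bond order at the transition state, and O6-C7 stands at 19% of its change in bond order. The old multiple bonds can be read the same way, with a C4-C7 bond order of 1.69 and a C9-N1 bond order of 2.07. Averaged, the two forming bonds have made 23% of their change in bond order on average. As to where the saddle point lies on the path, the blind forecast that the transition state would be early holds: the saddle point is early.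

What does it cost to get there? The convention for the energies: what follows is electronic energy at ωB97M-V/def2-TZVP on geometries from B3LYP-D3(BJ)/def2-SVP in the gas phase wherever nothing else is named, with each barrier counted from the complex of the two partners. Bending the two molecules into shape is one part of the bill, and the electronic distortion energy of partner A at B3LYP-D3(BJ)/def2-SVP in the gas phase, 13.5 kcal/mol, is larger than that of partner B, 3.5 kcal/mol. Against that stands an electronic interaction energy of -15.0 kcal/mol between the two distorted partners at the transition state at B3LYP-D3(BJ)/def2-SVP in the gas phase. The ring closure as a whole has a reaction energy in electronic energy between the minima at the two ends of the path at ωB97M-V/def2-TZVP//B3LYP-D3(BJ)/def2-SVP in the gas phase that comes to -56.0 kcal/mol. The height of the climb depends on the method used: the barrier in electronic energy above the complex of the two partners in the gas phase, always with the saddle point and the minima on both sides as optimised at B3LYP-D3(BJ)/def2-SVP, comes to 9.6 kcal/mol at B3LYP-D3(BJ)/def2-SVP, 9.0 kcal/mol at B3LYP/6-31G(d), 7.6 kcal/mol at B3LYP-D3(BJ)/6-31G(d), 9.4 kcal/mol at PBE0-D3(BJ)/def2-SVP and 13.1 kcal/mol at ωB97M-V/def2-TZVP. The blind forecast of 14.0 kcal/mol for the barrier in electronic energy above the complex of the two partners at ωB97M-V/def2-TZVP//B3LYP-D3(BJ)/def2-SVP in the gas phase was 0.9 kcal/mol too high, which counts as a hit.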